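The question set is how the reaction `COC[c:4]1nc[cH:5][n:1][n:3]1.COC(=O)C[C:6]#[CH:2]>>COC[c:4]1nc[cH:5][cH:2][c:6]1CC(=O)OC.[N:1]#[N:3]` runs, bond by bond, from the structures as drawn to its energies.

The answer starts at the reacting atoms. The ring of `COC[c:4]1nc[cH:5][n:1][n:3]1` holds six atoms, three of them nitrogen. C4 carries the methoxymethyl group and is bonded to N3 and to the unlabelled ring nitrogen. C5 carries a hydrogen and is bonded to N1, and N1 and N3 are neighbours in the ring. In `[CH:2]#[C:6]CC(=O)OC` the triple bond joins C6 and C2: C2 is the terminal carbon with its hydrogen, and C6 carries the methylene group that leads on to the ester group. The ring of `COC[c:4]1nc[cH:5][cH:2][c:6]1CC(=O)OC` holds six atoms, one of them nitrogen. In it C4 with the methoxymethyl group is bonded to C6 with the methylene group, and N1 and N3 stand apart as `[N:1]#[N:3]`. Two bonds form, C4-C6 and C5-C2, and two break, C4-N3 and N1-C5.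

As drawn, from left to right, this step is a Diels-Alder reaction of a triazine or pyridazine with an alkyne in which dinitrogen leaves in the same kinetic step. From the saddle point the path followed at this level leads down to the aromatic ring and dinitrogen and passes the bicyclic adduct's geometry without stopping at a minimum.

For the numbers along the path, here the level is B3LYP-D3(BJ)/def2-SVP in the gas phase, energies are told in electronic energy and a barrier is measured from the complex of the two partners, save where something else is named. By bond order is meant the Wiberg bond order in the IAO basis, by charge the IAO charge.

Look at C4 and C6, and at C5 and C2: the point at 1% of the stretch of the path in which the bonds change has an electronic energy at B3LYP-D3(BJ)/def2-SVP in the gas phase of 18.8 kcal/mol above the complex of the two partners, with 2.58 Å for C4-C6 (bond order 0.08), 2.44 Å for C5-C2 (0.10), 1.35 Å for C4-N3 (1.37), 1.34 Å for N1-C5 (1.42).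

Where does the transition state lie? The transition state lies at 16% of the stretch of the path in which the bonds change. The climb to it comes out as a barrier of 25.6 kcal/mol in electronic energy above the complex of the two partners at B3LYP-D3(BJ)/def2-SVP in the gas phase. Next to it stands a barrier of 28.3 kcal/mol in electronic energy above the complex of the two partners at ωB97M-V/def2-TZVP//B3LYP-D3(BJ)/def2-SVP in the gas phase.

How far have the four bonds moved at the transition state? The four forming and breaking bonds have made 19% of their change in bond order at the transition state, on average: by that measure (under 40% early, over 60% late) it is early; where it lies on the way, in per cent of the stretch, is another measure. Which of the two breaking bonds, N1-C5 or C4-N3, is further along there? N1-C5 and C4-N3 are about equally far along at the transition state.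

Do the bonds change together or one after the other? Along the path C4-N3 lags behind C4-C6, and along the path C5-C2 changes before N1-C5. For the two bonds that break, along the path N1-C5 and C4-N3 change together. Of the forming bonds, C5-C2 is half changed at 27% of the stretch of the path in which the bonds change, and C4-C6 is half changed at 32% of that stretch. Of the breaking bonds, N1-C5 is half changed at 65% of that stretch, and C4-N3 is half changed at 66% of that stretch. The path runs in two stages through a single transition state, with no minimum between them.

Turn now to C4-N3 and N1-C5: the point at 50% of the stretch of the path in which the bonds change has an electronic energy at B3LYP-D3(BJ)/def2-SVP in the gas phase of 20.0 kcal/mol below the complex of the two partners, with 1.55 Å for C4-C6 (bond order 0.97), 1.52 Å for C5-C2 (1.01), 1.55 Å for C4-N3 (0.86), 1.56 Å for N1-C5 (0.87).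

At 50% of that stretch the path is not yet at its end: the energy there lies 76.2 kcal/mol above the minimum at the product end of the path. The calculation gives a reaction energy that comes to -96.2 kcal/mol in electronic energy between the minima at the two ends of the path at B3LYP-D3(BJ)/def2-SVP in the gas phase.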